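I look at what sits on the reacting atoms in `FC(F)(F)[C:4]([CH:7]=[CH2:5])=[CH2:2].O=C1C=CC(=O)[CH:6]=[C:9]1F>>O=C1C=CC(=O)[C@H:6]2[CH2:5][CH:7]=[C:4](C(F)(F)F)[CH2:2][C@@:9]12F`. C4 carries a trifluoromethyl group. C2 and C5 are methylene ends. C9 carries a fluorine and sits next to a carbonyl carbon. C6 carries a hydrogen and sits next to the other carbonyl carbon.

The step drawn here, read from left to right, is a Diels-Alder reaction.

I commit to the bonds. C5-C6 forms. C2-C9 forms. C5-C7 drops to a single bond. C4-C2 drops to a single bond. C6-C9 drops to a single bond. C7-C4 rises to a double bond. The transition state is exo, and its reacting atoms form a ring of six atoms.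

Before any number, I take up the forecast. The forecaster reasoned that the two carbonyl groups would make the ring a strongly electron-poor partner. It reasoned that the trifluoromethyl group would weaken the nucleophilic character of the diene, and that the electronic match would be only moderate. The barrier should then be somewhat higher than for a well-matched pair. The forecaster reasoned that trading two pi bonds for two sigma bonds should make the step downhill. It thought the electron-poor diene would moderate that drive.

Now I need a convention: energies are given in electronic energy at ωB97M-V/def2-TZVP//B3LYP-D3(BJ)/def2-SVP in the gas phase, unless something else is named, and a barrier is counted from the separated molecules.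

How high is the climb? The calculation gives a barrier of 17.4 kcal/mol in electronic energy above the separated molecules at ωB97M-V/def2-TZVP//B3LYP-D3(BJ)/def2-SVP in the gas phase. The blind forecast of 17.0 kcal/mol for the barrier in electronic energy above the separated molecules at ωB97M-V/def2-TZVP//B3LYP-D3(BJ)/def2-SVP in the gas phase was 0.4 kcal/mol too low, which counts as a hit.

I stay on this saddle point and walk through the kinds of energy. With zero-point energy I write a barrier of 18.5 kcal/mol in electronic energy with zero-point energy above the separated molecules at ωB97M-V/def2-TZVP//B3LYP-D3(BJ)/def2-SVP in the gas phase. Enthalpy comes next, as a barrier of 18.0 kcal/mol in enthalpy above the separated molecules at ωB97M-V/def2-TZVP//B3LYP-D3(BJ)/def2-SVP in the gas phase. Free energy is the next kind, and I note a barrier of 31.6 kcal/mol in free energy (harmonic, 1 atm) above the separated molecules at ωB97M-V/def2-TZVP//B3LYP-D3(BJ)/def2-SVP in the gas phase. Treating the low modes differently, I reach a barrier of 32.8 kcal/mol in free energy (low modes after Grimme, 1 atm) above the separated molecules at ωB97M-V/def2-TZVP//B3LYP-D3(BJ)/def2-SVP in the gas phase.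

One term needs a definition. A standard state fixes the concentration at which the free energy of a dissolved molecule is counted. Moving to that state, I have a barrier of 29.7 kcal/mol in free energy (harmonic, 1 M) above the separated molecules at ωB97M-V/def2-TZVP//B3LYP-D3(BJ)/def2-SVP in the gas phase. The same move with the low modes treated after Grimme leaves a barrier of 30.9 kcal/mol in free energy (low modes after Grimme, 1 M) above the separated molecules at ωB97M-V/def2-TZVP//B3LYP-D3(BJ)/def2-SVP in the gas phase.

Now I keep the geometries and swap the level. On the geometries optimised at B3LYP-D3(BJ)/def2-SVP, the saddle point's and those of the minima on both sides, the barrier in electronic energy above the separated molecules in the gas phase comes to 11.1 kcal/mol at B3LYP-D3(BJ)/def2-SVP, 14.8 kcal/mol at M06-2X/6-311+G(d,p), 14.0 kcal/mol at M06-2X/6-31G(d), 9.2 kcal/mol at PBE0-D3(BJ)/def2-SVP and 17.4 kcal/mol at ωB97M-V/def2-TZVP.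

I take the shifts one at a time. To begin, in electronic energy in the gas phase, the change from B3LYP-D3(BJ)/def2-SVP to M06-2X/6-311+G(d,p)//B3LYP-D3(BJ)/def2-SVP raises the barrier, counted from the separated molecules, by 3.7 kcal/mol. Next, in electronic energy in the gas phase, the change from B3LYP-D3(BJ)/def2-SVP to M06-2X/6-31G(d)//B3LYP-D3(BJ)/def2-SVP raises the barrier, counted from the separated molecules, by 2.9 kcal/mol. And finally, in electronic energy in the gas phase, the change from B3LYP-D3(BJ)/def2-SVP to PBE0-D3(BJ)/def2-SVP//B3LYP-D3(BJ)/def2-SVP lowers the barrier, counted from the separated molecules, by 1.9 kcal/mol.

Solvent comes last. Going from the gas phase to a conductor-like polarizable continuum model of acetonitrile at B3LYP-D3(BJ)/def2-SVP, in electronic energy, lowers the barrier, counted from the separated molecules, by 1.4 kcal/mol. The second model of that solvent goes with it: going from the gas phase to the SMD (solvation model based on density) continuum model of acetonitrile at B3LYP-D3(BJ)/def2-SVP, in electronic energy, lowers the barrier, counted from the separated molecules, by 2.0 kcal/mol. Then the other solvent: going from the gas phase to a conductor-like polarizable continuum model of toluene at B3LYP-D3(BJ)/def2-SVP, in electronic energy, moves the barrier, counted from the separated molecules, by 0.7 kcal/mol, which counts as about the same. Its second model closes the list: going from the gas phase to the SMD (solvation model based on density) continuum model of toluene at B3LYP-D3(BJ)/def2-SVP, in electronic energy, moves the barrier, counted from the separated molecules, by 0.3 kcal/mol, which counts as about the same.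

Where does the step lead? The path ends at a reaction energy of -44.2 kcal/mol in electronic energy between the minima at the two ends of the path at ωB97M-V/def2-TZVP//B3LYP-D3(BJ)/def2-SVP in the gas phase. The geometry's own level gives a reaction energy of -40.1 kcal/mol in electronic energy between the minima at the two ends of the path at B3LYP-D3(BJ)/def2-SVP in the gas phase. The separate molecules give a reaction energy of -48.8 kcal/mol in electronic energy between the separate, relaxed molecules of the two sides at ωB97M-V/def2-TZVP//B3LYP-D3(BJ)/def2-SVP in the gas phase. The blind forecast of -33.0 kcal/mol for the reaction energy in electronic energy between the separate, relaxed molecules of the two sides at ωB97M-V/def2-TZVP//B3LYP-D3(BJ)/def2-SVP in the gas phase was 15.8 kcal/mol too high.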